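Reading `O=C1CC[N+:3](=[CH2:8])[N-:7]1.C[C:2]#[C:4]c1ccccc1Cl>>C[C:2]1=[C:4](c2ccccc2Cl)[N:7]2C(=O)CC[N:3]2[CH2:8]1`, the bonds to make are C8-C2 and N7-C4, and no bond breaks outright. As drawn, from left to right, this step is a 1,3-dipolar cycloaddition of an azomethine imine to an alkyne. The first molecule, `[CH2:8]=[N+:3]1CCC(=O)[N-:7]1`, is a five-membered ring of N3, N7, a carbonyl carbon and two methylene carbons, with N3 and N7 bonded to each other. N3 carries the formal plus charge and a double bond out of the ring to the methylene end, C8. N7 carries the formal minus charge and is bonded to the carbonyl carbon. The second molecule, `C[C:2]#[C:4]c1ccccc1Cl`, has a triple bond between C2 and C4, with a methyl group on C2 and an ortho-chlorophenyl group on C4. In the product, `C[C:2]1=[C:4](c2ccccc2Cl)[N:7]2C(=O)CC[N:3]2[CH2:8]1`, C8-N3 drops to a single bond, and C2-C4 is drawn double where the alkyne has it triple. The methyl-bearing carbon C2 is now bonded to C8, and the aryl-bearing carbon C4 to N7. The new five-membered ring runs through C2, C4, N7, N3 and C8, and it shares N3 and N7 with the old ring. Both formal charges are gone from the drawing. A solvent model enters by single points alone, on the geometries optimised in the gas phase; as its zero a barrier has the separated molecules; one level serves throughout, B3LYP-D3(BJ)/def2-SVP, and the energies are electronic. The barrier of this step is 2.1 kcal/mol in the gas phase, 6.4 kcal/mol in a conductor-like polarizable continuum model of acetonitrile, a shift of +4.3 kcal/mol with the change of medium. In the class as counted, 187 steps, the median shift of the barrier is +3.1 kcal/mol; eight of ten lie between +1.7 kcal/mol and +5.7 kcal/mol; this step belongs to those counted and lies within that span. If a further step of this class is in question, its barrier in the gas phase plus 3.1 kcal/mol stands for the one in the conductor-like model of acetonitrile, plus or minus 2.6 kcal/mol (so far does the span reach from its median); the margin is on the shift alone, not on how true the continuum model is; the margin of this class is larger than half of its median shift (2.6 kcal/mol against 3.1 kcal/mol): in eight of ten counted steps the barrier shifts the same way, by +1.7 kcal/mol at one end and +5.7 kcal/mol at the other. Taking this step as the case, 2.1 kcal/mol plus 3.1 kcal/mol is 5.2 kcal/mol, and the calculation in the conductor-like model of acetonitrile has 6.4 kcal/mol; the gap, 1.2 kcal/mol, lies inside the margin; with nothing added the gap would be 4.3 kcal/mol.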